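`Cl/[CH:8]=[CH:2]/[CH:9]=[CH2:7].Fc1ccc(C[CH:4]=[O:5])cc1`

What exactly is being varied here? One position: C8, a terminal carbon of the diene, and the groups tried on it are chloro, fluoro, bromo, trifluoromethyl, hydrogen, methyl and nitro. A careful reader wants the atoms checked before trusting anything built on them, and the chloro member can stand for the reaction as drawn: `Cl/[CH:8]=[CH:2]/[CH:9]=[CH2:7].Fc1ccc(C[CH:4]=[O:5])cc1>>Fc1ccc(C[C@H:4]2[CH2:7][CH:9]=[CH:2][C@H:8](Cl)[O:5]2)cc1`.

What does that drawing commit us to? The diene `[CH2:7]=[CH:9]/[CH:2]=[CH:8]/Cl` has C7 at its unsubstituted end and C8 at the end that bears chlorine, with C9 and C2 between them. Its partner, in every member, is the aldehyde `[O:5]=[CH:4]Cc1ccc(F)cc1`, whose carbonyl carbon is C4 and whose oxygen is O5. Two bonds form: C7-C4 and C8-O5. The product `Fc1ccc(C[C@H:4]2[CH2:7][CH:9]=[CH:2][C@H:8](Cl)[O:5]2)cc1` holds a ring of six atoms, made of O5, C4, C7, C9, C2 and C8. C4-O5 drops to a single bond, C7-C9 and C2-C8 each drop to a single bond, and C9-C2 rises to a double bond. All seven members share this bookkeeping, and at the transition state of each the reacting atoms form a ring of six atoms.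

What, then, differs from member to member? The atom or group attached to C8, and C8 is itself a reacting atom: it takes up the new bond to O5. In each product the varied position is the ring carbon beside O5. By the atom that joins the group to C8, the seven fall into four groups. Chloro, fluoro and bromo attach through a halogen atom. Trifluoromethyl and methyl attach through a carbon. Nitro attaches through a nitrogen with a formal positive charge, in the diene `C=C/C=C/[N+](=O)[O-]`. The hydrogen member has the plain diene `C=CC=C`. These groups come from the drawing alone: they say what is attached and nothing about energy. Is such a grouping of any use? That can be judged only once numbers stand beside it.

Three things have to be known. How high is the barrier for each member? What do the transition states look like? And does anything read at C8 go along with the barrier?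

Barrier heights lie beyond any drawing. The calculation has to supply them, under one convention: unless the sentence names something else, read every energy as electronic energy at ωB97M-V/def2-TZVP on geometries from B3LYP-D3(BJ)/def2-SVP in the gas phase and every barrier as measured from the separated molecules.

Which barriers are the lowest? The lowest barriers in electronic energy above the separated molecules at ωB97M-V/def2-TZVP//B3LYP-D3(BJ)/def2-SVP in the gas phase in the series are about the same: 21.0 kcal/mol for the fluoro member and 21.4 kcal/mol for the methyl member. What of the other halogens? The chloro diene comes out with a 23.1 kcal/mol barrier in electronic energy above the separated molecules at ωB97M-V/def2-TZVP//B3LYP-D3(BJ)/def2-SVP in the gas phase for the chloro member. The bromo diene faces a 23.4 kcal/mol barrier in electronic energy above the separated molecules at ωB97M-V/def2-TZVP//B3LYP-D3(BJ)/def2-SVP in the gas phase for the bromo member. Two members are best set side by side: the barrier in electronic energy above the separated molecules at ωB97M-V/def2-TZVP//B3LYP-D3(BJ)/def2-SVP in the gas phase for the trifluoromethyl member, 25.6 kcal/mol, and that for the hydrogen member, 25.0 kcal/mol, are about the same. The nitro diene meets a 26.2 kcal/mol barrier in electronic energy above the separated molecules at ωB97M-V/def2-TZVP//B3LYP-D3(BJ)/def2-SVP in the gas phase for the nitro member. The seven barriers cover a range of 5.2 kcal/mol between the lowest and the highest value of the barrier in electronic energy above the separated molecules at ωB97M-V/def2-TZVP//B3LYP-D3(BJ)/def2-SVP in the gas phase in the series.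

A barrier by itself describes a height and leaves the saddle point undescribed. Looking inside that structure takes two terms that need defining: the charges are IAO charges and the bond orders are of Wiberg's kind, in the IAO basis, at B3LYP-D3(BJ)/def2-SVP.

The plainest thing to ask for is a length, and each member offers two: C7-C4, which leaves the varied position untouched, and C8-O5, which forms at it. Among the halogen members the optimised structures have lengths of 2.06 Å for C7-C4 and 2.05 Å for C8-O5 at the transition state of the fluoro member, lengths of 2.01 Å for C7-C4 and 2.07 Å for C8-O5 at the transition state of the chloro member and lengths of 2.00 Å for C7-C4 and 2.07 Å for C8-O5 at the transition state of the bromo member. For the groups attached through carbon, the calculation finds lengths of 2.05 Å for C7-C4 and 2.01 Å for C8-O5 at the transition state of the trifluoromethyl member and lengths of 2.02 Å for C7-C4 and 2.08 Å for C8-O5 at the transition state of the methyl member. The two left over show lengths of 2.05 Å for C7-C4 and 2.04 Å for C8-O5 at the transition state of the hydrogen member and lengths of 2.02 Å for C7-C4 and 1.99 Å for C8-O5 at the transition state of the nitro member.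

Does the C8-O5 distance go along with the barrier here?

Among the seven members, in every pair that differs in both, the lower barrier in electronic energy above the separated molecules at ωB97M-V/def2-TZVP//B3LYP-D3(BJ)/def2-SVP in the gas phase goes with the longer C8-O5 distance at the transition state; in seven further pairs the barrier differs though that distance does not.

The next thing to ask is where each transition state stands on the path. One case needs a two-part answer: the transition state of the fluoro member is early, and at the transition state of the fluoro member, C7-C4 is further along than C8-O5. Chloro and bromo come in here too: C7-C4 is further along than C8-O5 at the transition state of the chloro member, and C7-C4 is further along than C8-O5 at the transition state of the bromo member. And their place on the path? The transition state of the chloro member is central, and the transition state of the bromo member is central. Two further checks concern the groups attached through carbon: the transition state of the methyl member is central, and the transition state of the trifluoromethyl member is central. The last two checks complete the set: the transition state of the hydrogen member is central, and the transition state of the nitro member is central.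

Geometry is one view of a saddle point, and the distribution of charge is another. It has to be asked about one atom at a time, and the atom that carries the varied group is the place to begin. The halogen members show 0.30 e on C8 at the transition state of the fluoro member, -0.01 e on C8 at the transition state of the chloro member and -0.06 e on C8 at the transition state of the bromo member. Through carbon, the calculation has -0.04 e on C8 at the transition state of the trifluoromethyl member and 0.04 e on C8 at the transition state of the methyl member. Beside these stand -0.12 e on C8 at the transition state of the hydrogen member and 0.05 e on C8 at the transition state of the nitro member.

Does the charge on C8 go along with the barrier here?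

Among the seven members, in twelve of the fifteen pairs that differ in both, the lower barrier in electronic energy above the separated molecules at ωB97M-V/def2-TZVP//B3LYP-D3(BJ)/def2-SVP in the gas phase goes with the more positive charge on C8 at the transition state, in the other three with the more negative; in two further pairs the barrier differs though that charge does not.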